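Here is the reaction on the board: `CC(=O)N(C)[C:9]1=[CH:7][CH2:3][CH:4]=[CH:8][CH2:5]1>>CC(=O)N(C)[c:9]1[cH:7][cH:3][cH:4][cH:8][cH:5]1.[H][H]`. As drawn, from left to right, this step is a loss of dihydrogen from a cyclohexa-1,4-diene to an arene.

Look at the bonds you have to make and break: H3-H5 forms, H3-C3 breaks and C5-H5 breaks. Where do those two hydrogens sit? H3 stands on C3 and H5 on C5, the two methylene carbons of the six-membered ring, and each of these carbons also carries a second hydrogen. Which neighbours do they have? C3 is bonded to C7 and C4, and C5 to C9 and C8. What happens to the ring bonds? C3-C7, C3-C4, C9-C5 and C5-C8 gain double-bond character. You will see C7-C9 and C8-C4 drawn double in the reactant and standing as ring bonds of the arene in the product. What else is on the ring? C9 carries an amide nitrogen, and that nitrogen bears a methyl group and an acetyl group. You end with two molecules: the arene with its amide group on C9, and dihydrogen, made up of H3 and H5.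

One level serves throughout, B3LYP-D3(BJ)/def2-SVP, and the energies are electronic; no structure was relaxed in a solvent model: each such model acts on the gas-phase geometries as they are; barriers are heights above the reactant at its lowest located minimum. This step has a barrier of 46.6 kcal/mol in the gas phase and one of 46.7 kcal/mol in a conductor-like polarizable continuum model of acetonitrile, and the shift is +0.1 kcal/mol. Across the 117 steps counted in this class, the shifts centre on a median of -0.3 kcal/mol, with eight of ten inside -0.5 kcal/mol to -0.1 kcal/mol; this step belongs to those counted and lies above that span. With a further step of the class in view, the barrier in the conductor-like model of acetonitrile is estimated as the one in the gas phase less 0.3 kcal/mol; the margin on that is 0.2 kcal/mol (so far does the span reach from its median); what the margin covers is the shift's spread among the counted steps, not a model's error; with 0.2 kcal/mol of margin on 0.3 kcal/mol, eight cases of ten share the sign of the shift, while its size runs from -0.5 kcal/mol to -0.1 kcal/mol. For the step at hand, 46.6 kcal/mol less 0.3 kcal/mol gives 46.3 kcal/mol; the calculation in the conductor-like model of acetonitrile gives 46.7 kcal/mol; the gap, 0.4 kcal/mol, lies outside the margin; with nothing taken off the gap would be 0.1 kcal/mol: on this step the rule does worse than leaving the barrier as it is.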